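What happens when the isocyano group on this pyridine-bearing benzene ring turns into a cyano group, and how high is the barrier?

Start with what the drawing gives you, and take the groups on the reacting atoms in turn. The reactant is `[C-:9]#[N+:2][c:5]1ccc(-c2ccccn2)cc1`. Its benzene ring has two substituents, and they stand opposite each other. One is a pyridine ring, joined through the carbon next to the pyridine nitrogen. The other is the isocyano group, and the ring carbon that holds it is C5. The two ring neighbours of C5 each carry a hydrogen, as do the other two unsubstituted carbons of the benzene ring. The isocyano group itself has two atoms. N2 is bound to C5 and, by a triple bond, to C9. C9 is the terminal atom and has no other partner. As drawn, N2 bears a formal plus charge and C9 a formal minus charge. None of the pyridine atoms is labelled.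

Now set the two sides next to each other: `c1ccc(-c2cc[c:5]([N+:2]#[C-:9])cc2)nc1>>c1ccc(-c2cc[c:5]([C:9]#[N:2])cc2)nc1`. On the right, C5 holds C9, and N2 has become the terminal atom. Read off the drawing, C5-C9 forms and C5-N2 breaks, in the same step. N2 and C9 stay joined by a triple bond on both sides, and the formal charges are gone from the product, `[N:2]#[C:9][c:5]1ccc(-c2ccccn2)cc1`. Both sides contain the same atoms, so this is an isomerisation: nothing enters and nothing leaves. Both six-membered rings are drawn the same on each side, and the two-atom group has simply turned end for end on C5.

That leaves one question: how high is the saddle point between these two structures?

No structure was relaxed in a solvent: each number there rests on single points at the gas-phase geometries and is set against the gas phase; energies are electronic, at B3LYP-D3(BJ)/def2-SVP, the barrier counted from the minimum at the reactant end of the path; 0.5 kcal/mol or less counts as about the same. For this migration on C5, the calculation finds a barrier of 42.0 kcal/mol in the gas phase. In the conductor-like model acetonitrile raises the barrier by 0.2 kcal/mol and toluene raises it by 0.2 kcal/mol: both count as about the same as in the gas phase. In SMD acetonitrile lowers the barrier by 0.5 kcal/mol and toluene lowers it by 0.3 kcal/mol: both count as about the same as in the gas phase. The two continuum models part most for acetonitrile: SMD gives a barrier 0.7 kcal/mol lower than the conductor-like model. By charge is meant the IAO charge. The labelled atoms are C5, the benzene carbon that holds the group, and N2 and C9, the nitrogen and the terminal carbon of that group; at them, C5-C9 forms and C5-N2 breaks. At the transition state the labelled atoms bear about as much charge, signs aside, as at the reactant end of the path. In every 100 steps computed alike whose labelled atoms bear about as much charge, signs aside, at the transition state, acetonitrile in the conductor-like model lowers the barrier in 51, raises it in 16 and leaves it about the same in 33: this step belongs to the 33 with about the same barrier; in SMD acetonitrile leaves this step's barrier about the same.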